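A sceptic starts with what can be checked by eye. At the reactant end of the path stand two partners, and the step as drawn is `Brc1ccc(C[C:7]#[CH:1])cc1.C[BH:6]C>>C[B:6](C)/[CH:1]=[CH:7]/Cc1ccc(Br)cc1`.

On the left, C1 is the terminal carbon of the triple bond and carries one hydrogen. C7 is its inner neighbour, and C7 bears the methylene group that links it to the para-bromophenyl ring. Boron, B6, carries two methyl groups and the hydrogen H6. On the right, B6 is bonded to C1, the former H6 is bonded to C7, and C1-C7 is drawn as a double bond. Count what must change: two bonds form, C1-B6 and C7-H6, and one breaks, B6-H6. The bromine atom and the ring take part in none of these changes as drawn.

The step drawn here, read from left to right, is a hydroboration of an alkyne by a free monomeric borane, boron and hydrogen adding to one side over four centres.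

A drawing gives no heights and no distances, so each of these has to be asked for. Two conventions come in here. Unless something else is named, an energy here is an electronic energy at B3LYP-D3(BJ)/def2-SVP in the gas phase and a barrier is counted from the complex of the two partners. By bond order is meant the Wiberg bond order in the IAO basis, by charge the IAO charge.

Where on the path does the transition state stand? 34% of the stretch of the path in which the bonds change lies before the transition state.

What do the three changing bonds measure at that place, and how high is it? The point at 34% of the stretch of the path in which the bonds change has an electronic energy at B3LYP-D3(BJ)/def2-SVP in the gas phase of 5.7 kcal/mol above the complex of the two partners, with 1.77 Å for C1-B6 (bond order 0.55), 1.87 Å for C7-H6 (0.11), 1.25 Å for B6-H6 (0.77).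

How high is the barrier itself? In the calculation the climb comes out as a barrier of 5.7 kcal/mol at B3LYP-D3(BJ)/def2-SVP in the gas phase, in electronic energy, above the complex of the two partners. Beside it stands a barrier of 6.5 kcal/mol at ωB97M-V/def2-TZVP//B3LYP-D3(BJ)/def2-SVP in the gas phase, in electronic energy, above the complex of the two partners.

How far have the bonds moved at the transition state, counted in bond order? At the transition state the three forming and breaking bonds stand, on average, at 27% of their change in bond order; under 40% counts as early and over 60% as late, so it is early; the per cent of the stretch measures something else, the place on the way.

C1-B6 and C7-H6 are the two new bonds: do they change together or one after the other? Along the path C7-H6 lags behind C1-B6.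

And at the transition state itself, which of the two has come further? At the transition state, C1-B6 is further along than C7-H6.

How does C1-B6 compare there with the bond that breaks? At the transition state, C1-B6 is further along than B6-H6.

Along the path the bonds change in one stage.

By which place on the stretch has each bond reached the midpoint of its change? C1-B6 has made half of its change by 34% of the stretch of the path in which the bonds change, C7-H6 has made half of its change by 50% of that stretch, and B6-H6 has made half of its change by 48% of that stretch.

The question now turns to H6: how far does it stand from B6 and from C7 at the last point taken here? The point at 98% of the stretch of the path in which the bonds change has an electronic energy at B3LYP-D3(BJ)/def2-SVP in the gas phase of 30.1 kcal/mol below the complex of the two partners, with 1.57 Å for C1-B6 (bond order 0.98), 1.11 Å for C7-H6 (0.89), 2.08 Å for B6-H6 (0.04). At 98% of that stretch the path is not yet at its end: the energy there lies 19.0 kcal/mol above the minimum at the product end of the path. The calculation gives a -49.1 kcal/mol reaction energy at B3LYP-D3(BJ)/def2-SVP in the gas phase, in electronic energy, between the minima at the two ends of the path.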